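The structures as drawn are `C(Nc1ccc(N(C[CH:6]=[CH2:9])C(=O)C)[c:3]c1)(=O)c1c(Cl)c2c(cccc2)s1>>[C@H:6]1(CN(C(=O)C)c2[c:3]1cc(NC(c1sc3c(c1Cl)cccc3)=O)cc2)[CH2:9]`. In the reactant, C3 is a ring carbon that bears the unpaired electron and no hydrogen. One of its ring neighbours carries the nitrogen, and that nitrogen holds an acetyl group and the allyl chain. The other ring neighbour of C3 is an unsubstituted carbon, and the carbon beyond it bears a second amide group. Along the allyl chain, a methylene group links the nitrogen to C6, and C6 is double-bonded to the terminal methylene C9.

The drawing shows an attack of an aryl radical on an allyl group that closes a five-membered ring. One new bond is drawn, C6-C3, and no bond is drawn as breaking. C9-C6 becomes single, and in the product the unpaired electron sits on C9, a methylene end, while C6 is a stereocentre.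

Two questions about geometry are open. How close do C6 and C3 stand at the saddle point, and how does C9-C6 look there beside the double bond of the reactant? The calculation yields a C6-C3 length of 2.31 Å in the transition structure, beside C9-C6 measuring 1.34 Å at the saddle. On the reactant side the optimised structure has C9-C6 of length 1.32 Å in the path's first minimum. On the product side stand a C9-C6 distance of 1.48 Å in the path's last minimum and a C6-C3 distance of 1.52 Å at the path's product end.

How high does the barrier lie, and what is the reaction energy? For the energies, gas-phase electronic energy is meant, counted from the minimum on the reactant side. A neural network potential named OrbMol v2 supplied the energies and coordinates. This step has a barrier of 3.6 kcal/mol. Beside it stands a reaction energy that comes to -34.0 kcal/mol between the minima at either end. The barrier belongs to a single starting conformer. The potential approximates ωB97M-V with def2-TZVPD.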